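`C1CCC[C:6]([CH3:1])([N+:7](=[O:9])[O-:3])CC1`

The starting material is a seven-membered carbon ring. One ring carbon, C6, carries two groups: a methyl group and a nitro group. The methyl carbon is C1, and one of its hydrogens is H1. The nitro nitrogen, N7, is bonded directly to C6 and carries two oxygens, O3 and O9; as drawn, N7 has a formal plus charge and O3 a formal minus charge. Counting along the bonds from H1 to O3, you pass C1, C6 and N7.

The step as drawn is `C1CCC[C:6]([CH3:1])([N+:7](=[O:9])[O-:3])CC1>>C1CCC[C:6](=[CH2:1])CC1.[N:7](=[O:9])[OH:3]`.

Reading across the arrow, H1-C1 breaks and H1-O3 forms. C6-N7 breaks as well, so the nitro group comes away from the ring. C1-C6 rises to a double bond, and the ring ends up with a methylene end. The hydrogen that left the methyl carbon now sits on O3 of the nitrous acid.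

As drawn, from left to right, this step is a five-centre loss of nitrous acid from a nitroalkane.

The saddle point and the minima on both sides were optimised at B3LYP-D3(BJ)/def2-SVP in the gas phase. Every other level here is a single point on those geometries. A chemist reading this has three plain questions. How high is the saddle point above the nitro compound? Where do the two products lie against the starting material? And how far do those figures differ from one level to another?

Energies are given in electronic energy at B3LYP-D3(BJ)/def2-SVP in the gas phase and a barrier is counted from the reactant at its lowest located minimum, unless something else is named.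

For the first question, the calculation finds a barrier that comes to 41.3 kcal/mol in electronic energy above the reactant at its lowest located minimum at B3LYP-D3(BJ)/def2-SVP in the gas phase. For the second, the two sides of the arrow are separated by a reaction energy of 28.6 kcal/mol in electronic energy between the separate, relaxed molecules of the two sides at B3LYP-D3(BJ)/def2-SVP in the gas phase.

Now take the same geometries to B3LYP-D3(BJ)/def2-TZVP. How high is the saddle point here? This single point gives a barrier that comes to 38.9 kcal/mol in electronic energy above the reactant at its lowest located minimum at B3LYP-D3(BJ)/def2-TZVP//B3LYP-D3(BJ)/def2-SVP in the gas phase. For the two sides of the arrow it gives a reaction energy of 21.7 kcal/mol in electronic energy between the separate, relaxed molecules of the two sides at B3LYP-D3(BJ)/def2-TZVP//B3LYP-D3(BJ)/def2-SVP in the gas phase. Set against B3LYP-D3(BJ)/def2-SVP, B3LYP-D3(BJ)/def2-TZVP//B3LYP-D3(BJ)/def2-SVP lowers the barrier, counted from the reactant at its lowest located minimum, by 2.4 kcal/mol; both barriers are in electronic energy in the gas phase.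

Then comes ωB97X-D/def2-TZVP, again a single point on the same geometries. What does it make of the saddle point? Here the step has a barrier that comes to 44.1 kcal/mol in electronic energy above the reactant at its lowest located minimum at ωB97X-D/def2-TZVP//B3LYP-D3(BJ)/def2-SVP in the gas phase. The products and the nitro compound stand apart by a reaction energy of 24.5 kcal/mol in electronic energy between the separate, relaxed molecules of the two sides at ωB97X-D/def2-TZVP//B3LYP-D3(BJ)/def2-SVP in the gas phase. Set against B3LYP-D3(BJ)/def2-SVP, ωB97X-D/def2-TZVP//B3LYP-D3(BJ)/def2-SVP raises the barrier, counted from the reactant at its lowest located minimum, by 2.8 kcal/mol; both barriers are in electronic energy in the gas phase.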